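The bonds to be made and changed are named by the atom labels of the reaction `Clc1ccccc1[C:1]#[N+:2][S-:4].CS[CH:5]=[CH2:3]>>CS[C@@H:5]1[S:4][N:2]=[C:1](c2ccccc2Cl)[CH2:3]1`. The step drawn here, read from left to right, is a 1,3-dipolar cycloaddition of a nitrile sulfide to an alkene. In the nitrile sulfide `[S-:4][N+:2]#[C:1]c1ccccc1Cl`, a chain of three atoms takes part: C1 is joined by a triple bond to N2, and N2 by a single bond to S4. N2 bears a formal positive charge and S4 a formal negative charge, and the molecule as a whole is neutral. C1 carries a benzene ring with a chlorine atom on the ring carbon next to the point of attachment, an ortho-chlorophenyl group. The alkene `[CH2:3]=[CH:5]SC` is methyl vinyl sulfide, and its double bond joins C3 and C5. C3 is a methylene end with two hydrogens. C5 carries one hydrogen and a methylsulfanyl group, attached through its sulfur, which bears no label and stands outside the reacting atoms. Two bonds form. C1-C3 joins the carbon end of the nitrile sulfide to the methylene end of the alkene, and S4-C5 joins the sulfur end to the carbon that bears the methylsulfanyl group. The C1-N2 bond goes from triple to double as drawn, C3-C5 drops to a single bond, and the formal charges on N2 and S4 are gone. The product `CS[C@H:5]1[CH2:3][C:1](c2ccccc2Cl)=[N:2][S:4]1` contains a new five-membered ring of C1, N2, S4, C5 and C3. In this ring C1 keeps the ortho-chlorophenyl group, C3 is a methylene carbon, and C5, with its hydrogen and methylsulfanyl group, is a stereocentre drawn in one configuration. The geometries come from B3LYP-D3(BJ)/def2-SVP; the barriers, electronic energies in the gas phase, count from the separated molecules. The barrier of this step: 2.6 kcal/mol at B3LYP-D3(BJ)/def2-SVP; 5.3 kcal/mol at B3LYP-D3(BJ)/def2-TZVP; the move, +2.7 kcal/mol. Eight of ten of the 453 steps of its class computed alike show a move between +2.2 kcal/mol and +4.1 kcal/mol, with a median of +3.0 kcal/mol: this step lies inside that span. What to allow for on a next step of this class computed alike: 1.1 kcal/mol around the barrier at B3LYP-D3(BJ)/def2-SVP with the class's median added, as in eight of ten or more of these steps. This step's own sum, 5.6 kcal/mol, misses its barrier at B3LYP-D3(BJ)/def2-TZVP by 0.3 kcal/mol: within the allowance.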